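At the reactant end of the path no bond has started to change, and the molecule there is the one on the left of the reaction as drawn: `FC(F)(F)c1ccc[c:2]([N+:6]#[C-:1])c1>>FC(F)(F)c1ccc[c:2]([C:1]#[N:6])c1`. As drawn, from left to right, this step is a rearrangement of an isocyanide to a nitrile.

The reactant is an aryl isocyanide. Its ring is a benzene ring with two substituents set meta to each other, and the other four ring carbons each carry a hydrogen atom. C2 is the ring carbon that holds the isocyano group, and it does so through N6. C1 is the terminal atom of that group: N6 is its one neighbour, and the two atoms are joined by a triple bond. As drawn, N6 carries a formal positive charge and C1 a formal negative charge.

Next come the surroundings of the reacting atoms. C2 has two ring neighbours, and each of them is a ring carbon bearing a hydrogen atom. The trifluoromethyl group stands on the ring carbon beyond one of these neighbours, and its three fluorine atoms sit on the group's own carbon. That group is bonded directly to none of the atoms C1, C2 and N6.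

The product is an aryl nitrile. It has a cyano group on C2 and the trifluoromethyl group meta to it. Across the arrow the ring, its four hydrogen atoms and the trifluoromethyl group are drawn alike. Two bonds change, and both of them are at C2. C2-N6 breaks. C2-C1 forms. In the product C1 has two neighbours, C2 and N6, while N6 has C1 as its one neighbour. C1 and N6 are joined by a triple bond on both sides of the arrow, so the same two-atom unit is attached to the ring by its other end. The product is drawn with no formal charges. The drawn formulas fix the connectivity of the two ends alone, and they give no distance, bond order or energy for any point between them.

The path followed from the saddle point runs down to these two structures, one at each end.

Counted from the minimum at the reactant end of the path, the energies are electronic, at B3LYP-D3(BJ)/def2-SVP in the gas phase; how far a bond has come is measured by the share made of its change in Wiberg bond order from end to end of the path. The step has a barrier of 42.3 kcal/mol and a reaction energy of -19.1 kcal/mol. The saddle point in numbers: C2-C1 1.64 Å (bond order 0.68) and C2-N6 1.77 Å (bond order 0.46). On the mean the two forming and breaking bonds have come 60% of their way at the saddle point; the 195 steps of its class computed alike show a median of 61%, eight of ten between 53% and 62%: this step lies inside that span. Its class beside two others computed alike, in the order of their median reaction energies; each gives that median and the median of how far the bonds have come at the saddle points: 46 steps of the kind a 1,3-dipolar cycloaddition of a nitrile ylide to an alkyne: -91.5 kcal/mol, 16%; this step's own class, 195 steps: -19.3 kcal/mol, 61%; 152 steps of the kind a [1,5]-sigmatropic shift of a silyl group around a cyclopentadiene ring: +1.4 kcal/mol, 51%. Within 8 points of the median of this step's class: there lie eight of ten or more of its steps, and so much a next step of the class has to allow for.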